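Two features of the drawn structures frame this case. In the diene `F[C:8]([CH:9]=[CH2:6])=[CH2:3]` the fluorine stands on C8, an inner carbon; C8 also carries the methylene end C3, and C9 links it to the other methylene end, C6. In the aldehyde `CC(=O)OC[CH:1]=[O:7]` the carbonyl carbon C1 bears a hydrogen and the acetoxymethyl group, and O7 is its oxygen.

Either end of the diene can meet either atom of the carbonyl group, and a fork opens here. The para mode is drawn as `F[C:8]([CH:9]=[CH2:6])=[CH2:3].CC(=O)OC[CH:1]=[O:7]>>CC(=O)OC[C@H:1]1[CH2:6][CH:9]=[C:8](F)[CH2:3][O:7]1`: C6-C1 forms, C3-O7 forms, and the product is the six-membered ring `CC(=O)OC[C@H]1CC=C(F)CO1`. The meta mode, drawn as `F[C:8]([CH:9]=[CH2:6])=[CH2:3].CC(=O)OC[CH:1]=[O:7]>>CC(=O)OC[C@H:1]1[CH2:3][C:8](F)=[CH:9][CH2:6][O:7]1`, swaps the pairing: C3-C1 forms, C6-O7 forms, and the ring is `CC(=O)OC[C@H:1]1[CH2:3][C:8](F)=[CH:9][CH2:6][O:7]1`, with the fluorine-bearing carbon now one atom nearer to C1. In both modes C8-C9 rises to a double bond, while C3-C8, C6-C9 and C1-O7 each drop to a single bond. Each mode has an endo and an exo path, named for the acetoxymethyl group, and in each of the four transition states the reacting atoms form a ring of six atoms.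

The forecaster reasoned that the aldehyde would be the electrophilic partner and that positive character would build on the diene. It reasoned that attack of C1 on C3 would concentrate this character on C8, where the fluorine lone pairs should stabilise it. The forecaster expected that attack of C1 on C6 would spread the charge less favourably and that O7 would make a poorer match at C3 beside the fluorinated carbon. The forecaster judged that weak contact of the ester oxygens with the diene would favour endo slightly within each mode. The forecaster expected that the barriers would rise from endo meta through exo meta and endo para to exo para.

The level is ωB97M-V/def2-TZVP//B3LYP-D3(BJ)/def2-SVP in the gas phase, the energies are given in electronic energy and a barrier is counted from the separated molecules, unless something else is named. Concerning the ordering of the four barriers, the blind forecast that the barriers would rise in the order the endo meta path, the exo meta path, the endo para path and the exo para path holds as far as the calculation tells them apart: in rising order of the barrier in electronic energy above the separated molecules at ωB97M-V/def2-TZVP//B3LYP-D3(BJ)/def2-SVP in the gas phase: the endo meta path, 22.6 kcal/mol; the exo meta path, 24.3 kcal/mol; the endo para path, 27.6 kcal/mol, and the exo para path, 28.3 kcal/mol, about the same.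

For the transition states themselves, bond orders are Wiberg bond orders in the IAO basis, at B3LYP-D3(BJ)/def2-SVP. The transition state is central in all four paths. Start with the meta mode: C3-C1 stands at 48% of its change in bond order at the transition state of the endo meta path, and C6-O7 stands at 35% of its change in bond order. For its exo partner, C3-C1 stands at 47% of its change in bond order at the transition state of the exo meta path, and C6-O7 stands at 35% of its change in bond order. The para mode makes the other pairing of bonds: C6-C1 stands at 49% of its change in bond order at the transition state of the endo para path, and C3-O7 stands at 36% of its change in bond order. On its exo path, C6-C1 stands at 50% of its change in bond order at the transition state of the exo para path, and C3-O7 stands at 37% of its change in bond order. The endo meta structure shows a synchronicity of 0.84 at the transition state of the endo meta path, beside a synchronicity of 0.85 at the transition state of the exo meta path. The two para structures show a synchronicity of 0.85 at the transition state of the endo para path and a synchronicity of 0.85 at the transition state of the exo para path.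

Now the meta pair, where the forming bonds are the same and only the shape label differs. The barrier in electronic energy above the separated molecules at ωB97M-V/def2-TZVP//B3LYP-D3(BJ)/def2-SVP in the gas phase of the endo meta path lies 1.7 kcal/mol below that of the exo meta path, and the endo meta path is favoured over the exo meta path, of the paths computed. Across the regiochemical fork, the barrier in electronic energy above the separated molecules at ωB97M-V/def2-TZVP//B3LYP-D3(BJ)/def2-SVP in the gas phase of the endo para path lies 5.0 kcal/mol above that of the endo meta path. The barriers of the four paths show a range of 5.7 kcal/mol between the lowest and the highest value of the barrier in electronic energy above the separated molecules at ωB97M-V/def2-TZVP//B3LYP-D3(BJ)/def2-SVP in the gas phase in the series.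

A second set of barriers stands beside these: the calculation also has a barrier on the endo meta path of 17.2 kcal/mol in electronic energy above the separated molecules at B3LYP-D3(BJ)/def2-SVP in the gas phase and a barrier on the exo meta path of 18.6 kcal/mol in electronic energy above the separated molecules at B3LYP-D3(BJ)/def2-SVP in the gas phase. For the para pair it has a barrier on the endo para path of 21.8 kcal/mol in electronic energy above the separated molecules at B3LYP-D3(BJ)/def2-SVP in the gas phase and a barrier on the exo para path of 21.1 kcal/mol in electronic energy above the separated molecules at B3LYP-D3(BJ)/def2-SVP in the gas phase.

Now the products, the two rings drawn at the start. In rising order of the reaction energy in electronic energy between the separate, relaxed molecules of the two sides at ωB97M-V/def2-TZVP//B3LYP-D3(BJ)/def2-SVP in the gas phase: the endo meta path, -27.7 kcal/mol, and the exo meta path, -27.7 kcal/mol, about the same; the endo para path, -26.6 kcal/mol, and the exo para path, -26.6 kcal/mol, about the same. Does the reaction energy go along with the barrier here? Among the four paths, in every pair that differs in both, the lower barrier in electronic energy above the separated molecules at ωB97M-V/def2-TZVP//B3LYP-D3(BJ)/def2-SVP in the gas phase goes with the lower reaction energy between the separate, relaxed molecules of the two sides; in one further pair the barrier differs though the reaction energy does not.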